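Which bonds are made and which are broken in `C=CC[N:2]=[N+:4]=[N-:5].O=[N+]([O-])[C:3]1=[CH:1]CCC1>>C=CC[N:2]1[N:4]=[N:5][C@@:3]2([N+](=O)[O-])CCC[C@@H:1]12`, and what barrier does the calculation find for this step? The step drawn here, read from left to right, is a 1,3-dipolar cycloaddition of an azide to an alkene.

The bonds to be made are N2-C1 and N5-C3. No bond breaks outright, and C1-C3 and N2-N4 each drop to a single bond. One molecule is allyl azide, `C=CC[N:2]=[N+:4]=[N-:5]`, a chain of three nitrogens in which N2 carries the allyl group, N4 a formal positive charge and N5 a formal negative charge. The other is nitrocyclopentene, `O=[N+]([O-])[C:3]1=[CH:1]CCC1`, a five-membered carbon ring with its double bond between C1 and C3. C3 bears the nitro group and C1 a hydrogen. N5 is the atom that bonds to the nitro-bearing carbon, and N2 is the atom that bonds to the carbon with the hydrogen. The product, `C=CC[N:2]1[N:4]=[N:5][C@@:3]2([N+](=O)[O-])CCC[C@@H:1]12`, has a new five-membered ring of N2, N4, N5, C3 and C1, fused to the carbon ring along C1-C3. In it the formal charges of N4 and N5 are gone. C3 carries the nitro group, N5 and two ring carbons, C1 carries a hydrogen, N2 and two ring carbons, and both are drawn as stereocentres.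

No structure was relaxed in a solvent model: each such model acts on the gas-phase geometries as they are; as its zero a barrier has the separated molecules; every barrier here is an electronic energy at B3LYP-D3(BJ)/def2-SVP. For this step a barrier of 6.4 kcal/mol in the gas phase stands beside one of 7.1 kcal/mol in a conductor-like polarizable continuum model of toluene, a shift of +0.7 kcal/mol with the change of medium. Looking at all 759 counted steps of this class, the barrier shifts by a median of +0.9 kcal/mol, in eight of ten steps by +0.4 kcal/mol to +1.6 kcal/mol; this step is one of the counted; it lies within that span. As for a further step of this class, the barrier in the conductor-like model of toluene is estimated as the one in the gas phase plus 0.9 kcal/mol; the margin that goes with the estimate is 0.7 kcal/mol (so far does the span reach from its median); the margin takes up the spread of the shift: how near a continuum model comes to a real solvent is another matter; more than half of the median shift is margin here (0.7 kcal/mol of 0.9 kcal/mol): the direction carries to a further step, the size much less so. Carried out on this step, the rule gives 6.4 kcal/mol plus 0.9 kcal/mol, that is 7.3 kcal/mol; the calculation in the conductor-like model of toluene gives 7.1 kcal/mol, so that 0.2 kcal/mol lies between the two, inside the margin; had nothing been added, 0.7 kcal/mol would lie between the two. With the geometries unchanged, a better level, ωB97M-V/def2-TZVP, gives this step a gas-phase barrier of 13.5 kcal/mol.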